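Start with the drawing: `CC(=O)OC[CH2:3][S:2][S@@:6](C)=[O:1]>>CC(=O)OC[CH:3]=[S:2].C[S:6][OH:1]`. On the left, S6 carries a methyl group and the oxygen O1, and it is bonded to S2. S2 sits on C3, which holds H3 and one more carbon, and that carbon bears the oxygen of the ester group. The ester group is drawn alike on both sides. On the right stand two molecules: `CC(=O)OC[CH:3]=[S:2]`, with C3 double bonded to S2, and `C[S:6][OH:1]`, with the former H3 on O1 and O1 still on S6. So one bond forms, H3-O1, and two break, H3-C3 and S2-S6. In the same step, C3-S2 rises to a double bond and S6-O1 drops to a single bond. The reacting atoms H3, C3, S2, S6 and O1 form a ring of five atoms at the transition state.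

The step drawn here, read from left to right, is a syn elimination of a thiosulfinate over five centres, giving a thiocarbonyl compound and a sulfenic acid.

What should such a step cost? The forecaster reasoned that the S2-S6 bond was weak. It reasoned that O1 was basic enough to carry H3. The barrier should therefore stay accessible, though a hydrogen in flight and a part-broken sulfur-sulfur bond would still cost energy. The forecaster judged that a strong carbon-hydrogen bond had to be paid for. It argued that the new oxygen-hydrogen bond and the pi bond to sulfur were neither of them strong. The saturated chain should offer the new double bond no conjugation, and that should make the balance worse. The forecaster concluded that the whole step would cost energy.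

For everything that comes next, unless something else is named, an energy here is an electronic energy at ωB97M-V/def2-TZVP on geometries from B3LYP-D3(BJ)/def2-SVP in the gas phase and a barrier is counted from the reactant at its lowest located minimum. Getting to the saddle point takes a barrier of 27.4 kcal/mol above the reactant at its lowest located minimum, in electronic energy at ωB97M-V/def2-TZVP//B3LYP-D3(BJ)/def2-SVP in the gas phase. The blind forecast of 30.0 kcal/mol for the barrier in electronic energy above the reactant at its lowest located minimum at ωB97M-V/def2-TZVP//B3LYP-D3(BJ)/def2-SVP in the gas phase came out 2.6 kcal/mol too high.

The path also has a starting point of its own, and the count from there comes to a barrier of 27.4 kcal/mol above the minimum at the reactant end of the path, in electronic energy at ωB97M-V/def2-TZVP//B3LYP-D3(BJ)/def2-SVP in the gas phase.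

What does a change of method do to that climb? Level after level on the same structures (the saddle point and the minima on both sides, from B3LYP-D3(BJ)/def2-SVP), the barrier in electronic energy above the reactant at its lowest located minimum in the gas phase reads 17.3 kcal/mol at B3LYP-D3(BJ)/def2-SVP, 21.4 kcal/mol at B3LYP/6-31G(d), 20.8 kcal/mol at M06-2X/6-311+G(d,p) and 27.4 kcal/mol at ωB97M-V/def2-TZVP. Set against the method that made the geometries, from B3LYP-D3(BJ)/def2-SVP to B3LYP/6-31G(d)//B3LYP-D3(BJ)/def2-SVP the barrier, counted from the reactant at its lowest located minimum, rises by 4.1 kcal/mol; both barriers are in electronic energy in the gas phase. In the same way, from B3LYP-D3(BJ)/def2-SVP to M06-2X/6-311+G(d,p)//B3LYP-D3(BJ)/def2-SVP the barrier, counted from the reactant at its lowest located minimum, rises by 3.5 kcal/mol; both barriers are in electronic energy in the gas phase.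

Solvent comes in last. Going from the gas phase to a conductor-like polarizable continuum model of acetonitrile at B3LYP-D3(BJ)/def2-SVP, in electronic energy, raises the barrier, counted from the reactant at its lowest located minimum, by 1.3 kcal/mol. Next, going from the gas phase to the SMD (solvation model based on density) continuum model of acetonitrile at B3LYP-D3(BJ)/def2-SVP, in electronic energy, moves the barrier, counted from the reactant at its lowest located minimum, by 0.9 kcal/mol: the two values count as about the same. For the other solvent, going from the gas phase to a conductor-like polarizable continuum model of toluene at B3LYP-D3(BJ)/def2-SVP, in electronic energy, moves the barrier, counted from the reactant at its lowest located minimum, by 0.7 kcal/mol: the two values count as about the same. Finally, going from the gas phase to the SMD (solvation model based on density) continuum model of toluene at B3LYP-D3(BJ)/def2-SVP, in electronic energy, moves the barrier, counted from the reactant at its lowest located minimum, by 0.3 kcal/mol: the two values count as about the same.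

The step ends with a reaction energy that comes to 6.2 kcal/mol between the minima at the two ends of the path, in electronic energy at B3LYP-D3(BJ)/def2-SVP in the gas phase. The reaction shows a reaction energy that comes to 14.4 kcal/mol between the minima at the two ends of the path, in electronic energy at ωB97M-V/def2-TZVP//B3LYP-D3(BJ)/def2-SVP in the gas phase. The step has a reaction energy that comes to 23.0 kcal/mol between the separate, relaxed molecules of the two sides, in electronic energy at ωB97M-V/def2-TZVP//B3LYP-D3(BJ)/def2-SVP in the gas phase. The blind forecast of 16.0 kcal/mol for the reaction energy in electronic energy between the separate, relaxed molecules of the two sides at ωB97M-V/def2-TZVP//B3LYP-D3(BJ)/def2-SVP in the gas phase came out 7.0 kcal/mol too low.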